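What is the barrier of the step that joins `O=[C:2]=[CH:7]Br` and `C[Si](C)(C)OC[CH:1]=[O:8]` to give `C[Si](C)(C)OC[C@@H]1OC(=O)[C@H]1Br`, and which numbers can stand for it?

The bonds C7-C1 and C2-O8 form. C7-C2 drops to a single bond, and C1-O8 drops to a single bond. C7 carries the bromine and C2 is the central carbon of the ketene, while C1 and O8 are the carbon and the oxygen of the aldehyde group. As drawn, from left to right, this step is a [2+2] cycloaddition of a ketene with a carbonyl compound to a beta-lactone. The product holds a ring of four atoms, with the bromine and the trimethylsilyloxymethyl group on neighbouring ring carbons and the carbonyl carbon inside the ring. Two separate molecules enter, and one molecule leaves.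

How high does the saddle point of this step stand? Does the number stay put from one kind of energy to the next? What does the choice of standard state do to a free energy?

The level is ωB97M-V/def2-TZVP//B3LYP-D3(BJ)/def2-SVP in the gas phase and the energies are given in electronic energy, unless something else is named; a barrier is counted from the separated molecules. For the bare electronic energy, the step has a barrier in electronic energy above the separated molecules at ωB97M-V/def2-TZVP//B3LYP-D3(BJ)/def2-SVP in the gas phase that comes to 15.8 kcal/mol. The vibrations enter with the zero-point energy, and with it the step shows a barrier in electronic energy with zero-point energy above the separated molecules at ωB97M-V/def2-TZVP//B3LYP-D3(BJ)/def2-SVP in the gas phase that comes to 17.5 kcal/mol. Going from electronic energy to electronic energy with zero-point energy at B3LYP-D3(BJ)/def2-SVP in the gas phase raises the barrier, counted from the separated molecules, by 1.7 kcal/mol.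

What does the enthalpy make of the same saddle point? In enthalpy the answer is a barrier in enthalpy above the separated molecules at ωB97M-V/def2-TZVP//B3LYP-D3(BJ)/def2-SVP in the gas phase that comes to 16.9 kcal/mol.

Now the free energy, in its harmonic form at the standard state of a gas. Here the calculation arrives at a barrier in free energy (harmonic, 1 atm) above the separated molecules at ωB97M-V/def2-TZVP//B3LYP-D3(BJ)/def2-SVP in the gas phase that comes to 30.4 kcal/mol. Going from electronic energy to free energy (harmonic, 1 atm) at B3LYP-D3(BJ)/def2-SVP in the gas phase raises the barrier, counted from the separated molecules, by 14.6 kcal/mol.

The low modes are the next choice: how much does their treatment move the free energy? With the low modes after Grimme, the step has a barrier in free energy (low modes after Grimme, 1 atm) above the separated molecules at ωB97M-V/def2-TZVP//B3LYP-D3(BJ)/def2-SVP in the gas phase that comes to 31.4 kcal/mol. Going from electronic energy to free energy (low modes after Grimme, 1 atm) at B3LYP-D3(BJ)/def2-SVP in the gas phase raises the barrier, counted from the separated molecules, by 15.6 kcal/mol.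

The standard state fixes the reference at which a free energy is quoted: a dissolved species is referred to a fixed molar concentration, a gas to a fixed pressure.

Which barrier belongs to the molar reference? The harmonic treatment gives a barrier in free energy (harmonic, 1 M) above the separated molecules at ωB97M-V/def2-TZVP//B3LYP-D3(BJ)/def2-SVP in the gas phase that comes to 28.5 kcal/mol. Going from electronic energy to free energy (harmonic, 1 M) at B3LYP-D3(BJ)/def2-SVP in the gas phase raises the barrier, counted from the separated molecules, by 12.7 kcal/mol. The low modes after Grimme give a barrier in free energy (low modes after Grimme, 1 M) above the separated molecules at ωB97M-V/def2-TZVP//B3LYP-D3(BJ)/def2-SVP in the gas phase that comes to 29.5 kcal/mol. Going from electronic energy to free energy (low modes after Grimme, 1 M) at B3LYP-D3(BJ)/def2-SVP in the gas phase raises the barrier, counted from the separated molecules, by 13.7 kcal/mol.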